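How high is the barrier when `C[C@H:2](OC(F)(F)F)[C:5](=O)[CH:7]=[N+:3]=[N-:9]` loses dinitrogen, and which of the many numbers counts as the barrier?

Start with the drawing. C5 is the carbonyl carbon. On one side it carries C7, the diazo carbon, with N3 on C7 and N9 at the end of the chain. On the other side it carries C2, which bears a methyl group and a trifluoromethoxy group. In this step C7-N3 breaks, and N3 and N9 leave as dinitrogen. C2-C5 breaks, C2-C7 forms, and C5-C7 rises to a double bond, giving the ketene `C[C@@H](C=C=O)OC(F)(F)F`.

The forecaster reasoned that the main cost would be stretching C7-N3 and disturbing the conjugation of the diazo carbon with the carbonyl. It reasoned that the migration of C2 would relieve this cost as it developed. The trifluoromethoxy group was thought to leave C2 less able to donate electron density into the developing bond, which should push the barrier upward. The forecaster also expected a cost from rotation into the arrangement needed for migration. For the reaction energy, the forecaster argued that the new triple bond and the high energy of the diazo reactant should make the step clearly favourable, and it thought the reactive ketene would temper that.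

Now for the energies, all of which belong to one and the same saddle point: what follows is electronic energy at ωB97M-V/def2-TZVP on geometries from B3LYP-D3(BJ)/def2-SVP in the gas phase wherever nothing else is named, with each barrier counted from the reactant at its lowest located minimum. The saddle point stands at a 40.0 kcal/mol barrier in electronic energy above the reactant at its lowest located minimum at ωB97M-V/def2-TZVP//B3LYP-D3(BJ)/def2-SVP in the gas phase. The blind forecast of 29.0 kcal/mol for the barrier in electronic energy above the reactant at its lowest located minimum at ωB97M-V/def2-TZVP//B3LYP-D3(BJ)/def2-SVP in the gas phase was 11.0 kcal/mol too low.

Next, we move through the kinds of energy one at a time. With zero-point energy counted, the calculation arrives at a 36.4 kcal/mol barrier in electronic energy with zero-point energy above the reactant at its lowest located minimum at ωB97M-V/def2-TZVP//B3LYP-D3(BJ)/def2-SVP in the gas phase. Enthalpy is next, with a 37.0 kcal/mol barrier in enthalpy above the reactant at its lowest located minimum at ωB97M-V/def2-TZVP//B3LYP-D3(BJ)/def2-SVP in the gas phase. The free energy stands at a 36.0 kcal/mol barrier in free energy (harmonic, 1 atm) above the reactant at its lowest located minimum at ωB97M-V/def2-TZVP//B3LYP-D3(BJ)/def2-SVP in the gas phase. For the low modes, going from electronic energy to free energy (low modes after Grimme, 1 atm) at B3LYP-D3(BJ)/def2-SVP in the gas phase lowers the barrier, counted from the reactant at its lowest located minimum, by 4.0 kcal/mol. The standard state of a free energy for a dissolved species is the reference concentration at which that species is taken to stand. On that footing the calculation places a 36.0 kcal/mol barrier in free energy (harmonic, 1 M) above the reactant at its lowest located minimum at ωB97M-V/def2-TZVP//B3LYP-D3(BJ)/def2-SVP in the gas phase, and beside it a 36.0 kcal/mol barrier in free energy (low modes after Grimme, 1 M) above the reactant at its lowest located minimum at ωB97M-V/def2-TZVP//B3LYP-D3(BJ)/def2-SVP in the gas phase.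

There is also the question of where the count starts. The path itself begins at a minimum of its own, and from there the calculation has a 37.0 kcal/mol barrier in electronic energy above the minimum at the reactant end of the path at ωB97M-V/def2-TZVP//B3LYP-D3(BJ)/def2-SVP in the gas phase.

Finally, the whole step comes to a reaction energy of -34.3 kcal/mol in electronic energy between the separate, relaxed molecules of the two sides at ωB97M-V/def2-TZVP//B3LYP-D3(BJ)/def2-SVP in the gas phase. The blind forecast of -20.0 kcal/mol for the reaction energy in electronic energy between the separate, relaxed molecules of the two sides at ωB97M-V/def2-TZVP//B3LYP-D3(BJ)/def2-SVP in the gas phase was 14.3 kcal/mol too high.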